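Bonds made and broken in `COC(=O)[C:9]1=[CH:5][C@@H:1]2[C@@H](c3ccco3)C[C@H:6]1[O:3][C:4]2=O>>COC(=O)[C:9]1=[CH:6]C[C@H](c2ccco2)[CH:1]=[CH:5]1.O=[C:4]=[O:3]`: none made, C1-C4 and C6-O3 broken. The step drawn here, read from left to right, is a retro-Diels-Alder loss of carbon dioxide from the bicyclic adduct of a 2-pyrone and an alkene. Reactant, for my own reference: a bicycle with two bridgeheads, C1 and C6, each carrying one hydrogen, and three two-atom bridges running between them. Bridge one is the lactone: C4 sits on C1, O3 sits on C6, and C4 also carries a carbonyl oxygen. Bridge two is the alkene, with C5 on C1 and C9 on C6; C5 carries a hydrogen and C9 carries the methyl ester group. Bridge three is saturated: a carbon bearing a furyl group and a hydrogen, bound to C1, then a methylene, bound to C6. Now the bond changes. C4 and O3 leave as carbon dioxide, and O3-C4 rises to a double bond. In the carbon ring that remains, C1-C5 rises to a double bond, C9-C6 rises to a double bond, and C5-C9 drops to a single bond. That ring has six members, and its two double bonds are conjugated through C5 and C9. Worth remembering when reading the drawing: the methyl ester group ends up on an inner carbon of that diene, and the furan-bearing carbon stands between C1 and the methylene. A barrier is counted from the reactant at its lowest located minimum; one level serves throughout, B3LYP-D3(BJ)/def2-SVP, and the energies are electronic; the structures are the gas-phase ones throughout, and a solvent model is laid on them in single-point calculations. For this step the calculation gives a barrier of 32.3 kcal/mol in the gas phase and of 31.9 kcal/mol in a conductor-like polarizable continuum model of toluene: a change of -0.4 kcal/mol. With 400 steps of this class counted, the median shift of the barrier is -0.9 kcal/mol; eight of ten lie between -1.2 kcal/mol and -0.3 kcal/mol; this step belongs to those counted and lies within that span. If a further step of this class is in question, to get the barrier in the conductor-like model of toluene, take 0.9 kcal/mol off the one in the gas phase, plus or minus 0.6 kcal/mol, the span's greatest distance from the median; no error of a continuum model is in that margin, only the spread of the shift; more than half of the median shift is margin here (0.6 kcal/mol of 0.9 kcal/mol): the direction carries to a further step, the size much less so. This step's barrier by the rule is 32.3 kcal/mol less 0.9 kcal/mol, which is 31.4 kcal/mol, and the calculation in the conductor-like model of toluene has 31.9 kcal/mol, and that leaves 0.5 kcal/mol, inside the margin; without the 0.9 kcal/mol of the rule the gap is 0.4 kcal/mol, the smaller of the two: here the 0.9 kcal/mol takes the estimate further off.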